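`FC(F)[CH2:1][OH:4].COC[C:8](C)=[O:9]>>FC(F)[CH:1]=[O:4].COC[C@H:8](C)[OH:9]`

`COC[CH2:1][OH:4].COC[C:8](C)=[O:9]>>COC[CH:1]=[O:4].COC[C@@H:8](C)[OH:9]`

The two reactions drawn here belong to one class: read from left to right, each is an uncatalysed transfer of two hydrogens from an alcohol to a carbonyl group.

Same in both: the molecule that takes up the hydrogens is the ketone `COC[C:8](C)=[O:9]`. Its carbonyl carbon C8 carries a methyl group and a methylene bearing a methoxy group, and O9 is the carbonyl oxygen. The other reactant is in each case a primary alcohol, with H4 on the hydroxyl oxygen O4 and H1 on the carbinol carbon C1. The bond changes are shared as well. H1-C8 forms and H4-O9 forms. H1-C1 breaks and O4-H4 breaks. C1-O4 rises to a double bond, and C8-O9 drops to a single bond.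

The one change is the group on C1. The difluoromethyl member has a difluoromethyl group there, in the alcohol `[OH:4][CH2:1]C(F)F`; the methoxymethyl member has a methoxymethyl group there, in the alcohol `COC[CH2:1][OH:4]`. In each, the group is bonded directly to a reacting atom, C1, and none of its own bonds is drawn as changing.

The difluoromethyl member yields the aldehyde `O=CC(F)F`, the methoxymethyl member the aldehyde `COCC=O`. The other product is the secondary alcohol made from the ketone, with a stereocentre at C8: `COC[C@H](C)O` and `COC[C@@H](C)O`, drawn as mirror images.

At 1.0 kcal/mol or less a gap counts as too close to call; each structure is the one optimised in the gas phase, with the solvent model added by a single-point calculation; both members' barriers are counted from the separated molecules; the numbers compared are electronic energies at B3LYP-D3(BJ)/def2-SVP.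

The difluoromethyl member's barrier stands at 22.0 kcal/mol and the methoxymethyl member's at 22.2 kcal/mol in the gas phase: the two lie 0.2 kcal/mol apart, too close to call.

In a conductor-like polarizable continuum model of acetonitrile one finds a barrier of 25.0 kcal/mol for the difluoromethyl member and of 23.9 kcal/mol for the methoxymethyl member: the methoxymethyl member has the lower barrier, by 1.1 kcal/mol.

Between the gas phase and the conductor-like model of acetonitrile the two barriers move by +3.0 kcal/mol (the difluoromethyl member) and +1.7 kcal/mol (the methoxymethyl member); the methoxymethyl member's barrier less the difluoromethyl member's makes a gap of +0.2 kcal/mol before the change and of -1.1 kcal/mol after, a move of 1.3 kcal/mol.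

Among 250 counted pairs that 226 reactions of the class form, barriers move by 2.4 kcal/mol in the median, gaps by 0.4 kcal/mol, each taken without its sign; in eight of ten pairs the gap moves by 0.9 kcal/mol at most; of the 136 pairs whose gap is called in the gas phase, the order in the conductor-like model of acetonitrile is the same in 111, the reverse in none and too close to call in 25; the count takes in this pair too.

Should a further pair of this class come up, what the gap is in the gas phase serves as the estimate in the conductor-like model of acetonitrile, and eight of ten stay within 0.9 kcal/mol of that; the barriers themselves move at least twice as far: 2.4 kcal/mol in the median against 0.4 kcal/mol; none of these numbers says how accurate the continuum model is.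

With 1.3 kcal/mol, the move of this pair's gap lies beyond the allowance of 0.9 kcal/mol; too close to call in the gas phase, the pair's order is called in the conductor-like model of acetonitrile: the methoxymethyl member has the lower barrier.

How often such an estimate holds was counted on some computed cases of the class; for further cases it may hold less often.

B3LYP-D3(BJ)/def2-SVP puts the gas-phase barriers too low: on the same geometries ωB97M-V/def2-TZVP gives 32.8 kcal/mol for the difluoromethyl member and 31.7 kcal/mol for the methoxymethyl member. By those values the methoxymethyl member has the lower barrier.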